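`N#C[C:7]#[N+:9][O-:1].O=C1CC[CH:5]=[C:6]1Br`

C7 of `N#C[C:7]#[N+:9][O-:1]` carries a cyano group and is joined by a triple bond to N9, which bears a formal positive charge and holds O1, the atom with the formal negative charge. This molecule is a nitrile oxide, and the cyano group is its one substituent. In `O=C1CC[CH:5]=[C:6]1Br`, C6 carries a bromine atom and stands next to the carbonyl carbon, while C5 carries one hydrogen and stands next to a ring methylene group. A double bond joins these two carbons. This second molecule is a cyclopentenone. Its carbon ring has five members: the carbonyl carbon, two methylene carbons and the two alkene carbons.

When the two molecules combine, two bonds form, C7-C6 and O1-C5, and no bond breaks as drawn. In the same step, C7-N9 drops to a double bond and C6-C5 drops to a single bond. The product is `N#C[C:7]1=[N:9][O:1][C@@H:5]2CCC(=O)[C@:6]12Br`, and it has no formal charges. Its new ring has five members. That ring runs through C7, N9, O1, C5 and C6, and it shares C5 and C6 with the old carbocycle, so the product is bicyclic. The cyano group stays on C7, which is now a ring carbon. The bromine atom stays on C6, whose four neighbours are now bromine, C7, C5 and the carbonyl carbon. C5 keeps its hydrogen and its ring methylene neighbour and now also bears O1. The ketone group stays intact beside C6, so the carbon end of the former nitrile oxide sits on the carbon next to the carbonyl carbon, and its oxygen end sits on the other former alkene carbon.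

As drawn, this reaction is a 1,3-dipolar cycloaddition of a nitrile oxide to an alkene; a card of that class is counted over 34 such reactions that we have computed ourselves, each with a path that joins its two ends; all of them pair a nitrile oxide with a cyclic enone, come from parent structures in which the group on the nitrile oxide's carbon and the group on the double-bond carbon beside the carbonyl carbon of the cyclopentenone are varied, and have 10 to 12 non-hydrogen atoms in all. Energies are electronic energies at ωB97M-V/def2-TZVP//B3LYP-D3(BJ)/def2-SVP in the gas phase; a barrier counts from the separated molecules. From 8.8 kcal/mol to 15.0 kcal/mol run the middle eight tenths of the card's barriers; the median of all is 12.2 kcal/mol. As an estimate for a member left out, the median of the others has a mean absolute error of 2.3 kcal/mol; for 41% of the members it lies within two kcal/mol. For this reaction the estimate, the median of the other members, is 12.0 kcal/mol. The barrier from the calculation itself is 15.0 kcal/mol. That lies at the upper edge of the span of the card's middle eight tenths. The estimate missed by 3.0 kcal/mol, too low; that is larger than the card's mean error of 2.3 kcal/mol. At the saddle point, for C7-C6 eight of ten of the card's reactions have 2.11 Å to 2.26 Å, the card estimates 2.21 Å, and the calculation gives 2.21 Å; for O1-C5 eight of ten of the card's reactions have 2.16 Å to 2.56 Å, the card estimates 2.31 Å, and the calculation gives 2.23 Å. The saddle point is early, judged by how far the bond changes have come.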